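What does it cost to join the two ends of this cation?

The step as drawn: `C[C:8](C(=[OH+])/[CH:3]=[CH:7]/F)=[CH2:4]>>C[C+:8]1C(O)=[CH:3][C@H:7](F)[CH2:4]1`. The step drawn here, read from left to right, is a Nazarov cyclisation.

Start on the left. The protonated carbonyl carbon carries two arms. One arm is C8, which bears a methyl group and is double-bonded to the methylene end, C4. The other arm is C3, double-bonded to C7, and C7 bears a fluorine. So fluorine stands on one of the two carbons being joined, and the methyl group stands next to the other.

On the right, C4-C7 forms and closes a five-membered ring. C4-C8 drops to a single bond, and C3-C7 drops to a single bond as well. The formal positive charge has moved from the oxygen to C8, and the oxygen is now a hydroxyl group on a new carbon-carbon double bond.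

For a chemist planning this ring closure, the questions are plain. How close are C4 and C7 at the saddle point? How far have the three bonds changed there? Does charge shift on the two joining carbons?

Charges are IAO charges and bond orders are Wiberg bond orders in the IAO basis, at B3LYP-D3(BJ)/def2-SVP. The optimised saddle point has C4-C7 measuring 2.11 Å at the transition state, against C4-C7 measuring 1.54 Å at the product end of the path. The new link carries a C4-C7 bond order of 0.41 at the transition state, beside a C4-C8 bond order of 1.44 and a C3-C7 bond order of 1.30. C4-C7 has made 41% of its change in bond order. The transition state is central, and along the path the bonds change in one stage.

For the methylene end, the calculation has a charge of -0.18 e on C4 at the reactant end of the path and a charge of -0.22 e on C4 at the transition state. The fluorine-bearing carbon shows a charge of 0.30 e on C7 at the reactant end of the path and a charge of 0.26 e on C7 at the transition state.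

Now the cost. Unless something else is named, an energy here is an electronic energy at ωB97M-V/def2-TZVP on geometries from B3LYP-D3(BJ)/def2-SVP in the gas phase, and a barrier is counted from the minimum at the reactant end of the path. The climb comes out as a barrier of 14.2 kcal/mol in electronic energy above the minimum at the reactant end of the path at ωB97M-V/def2-TZVP//B3LYP-D3(BJ)/def2-SVP in the gas phase. And where does the step end? The ring closure comes with a reaction energy of -5.4 kcal/mol in electronic energy between the minima at the two ends of the path at ωB97M-V/def2-TZVP//B3LYP-D3(BJ)/def2-SVP in the gas phase.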